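`C[C:2](C)=[C:6]=O.FC(F)[C:4]#[CH:5]>>C[C:2]1(C)[C:6](=O)[C:4](C(F)F)=[CH:5]1`

`C[C:2](C)=[C:6]=O.c1coc([C:4]#[CH:5])c1>>C[C:2]1(C)[C:6](=O)[C:4](c2ccco2)=[CH:5]1`

Read from left to right, both reactions drawn here are of one class: each is a [2+2] cycloaddition of a ketene with an alkyne to a cyclobutenone.

Both the difluoromethyl member and the 2-furyl member start from the same ketene: C2 carries two methyl groups and is doubly bonded to C6, and C6 is in turn doubly bonded to oxygen. Each alkyne is terminal, with a triple bond C4-C5; C5 carries a hydrogen, and C4 carries the substituent. In both reactions two bonds form, C2-C5 and C6-C4, and each joins a ketene carbon to an alkyne carbon. No bond breaks outright. C2-C6 drops to a single bond, and C4-C5 becomes a double bond. The one group that differs stands on C4, directly on a reacting atom and at one end of the new C6-C4 bond. In the difluoromethyl member it is a carbon carrying two fluorines and a hydrogen; in the 2-furyl member it is a five-membered ring with one oxygen, attached through the ring carbon next to that oxygen. Each product is a cyclobutenone whose four-membered ring runs C2, C6, C4, C5: C2 holds the two methyl groups, C6 is the ketone carbon, C4 bears the group that differs, and C5 bears the hydrogen.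

One set of geometries, from B3LYP-D3(BJ)/def2-SVP, serves both levels; both members' barriers are counted from the separated molecules; gaps of 1.0 kcal/mol or less are left uncalled; the numbers compared are electronic energies in the gas phase. For the difluoromethyl member the barrier at B3LYP-D3(BJ)/def2-SVP is 21.1 kcal/mol, for the 2-furyl member it is 23.0 kcal/mol; the gap is 1.9 kcal/mol, and the lower barrier is the difluoromethyl member's. At B3LYP-D3(BJ)/def2-TZVP the calculation gives 24.5 kcal/mol for the difluoromethyl member and 25.6 kcal/mol for the 2-furyl member: the two lie 1.1 kcal/mol apart, and the difluoromethyl member has the lower barrier. Set against B3LYP-D3(BJ)/def2-SVP, B3LYP-D3(BJ)/def2-TZVP moves the difluoromethyl member's barrier by +3.4 kcal/mol and the 2-furyl member's by +2.6 kcal/mol; taken as the 2-furyl member's barrier less the difluoromethyl member's, the gap is +1.9 kcal/mol at B3LYP-D3(BJ)/def2-SVP and +1.1 kcal/mol at B3LYP-D3(BJ)/def2-TZVP, a move of 0.8 kcal/mol. Over 60 counted pairs, made of 53 reactions of this class, a gap moves by 0.8 kcal/mol in the median where a barrier moves by 2.9 kcal/mol (sizes alone), and by 1.3 kcal/mol or less in eight pairs of ten; where the gap is called at B3LYP-D3(BJ)/def2-SVP, in 50 pairs, the order holds at B3LYP-D3(BJ)/def2-TZVP in 46, turns in none and is too close to call in 4; this pair is among those counted. As for a further pair of this class, the gap at B3LYP-D3(BJ)/def2-SVP stands for the gap at B3LYP-D3(BJ)/def2-TZVP, give or take 1.3 kcal/mol in eight cases of ten; against a gap's 0.8 kcal/mol, a barrier's own median move is 2.9 kcal/mol: twice as much or more; these numbers leave aside how near either level comes to the truth. For this pair the gap's move is 0.8 kcal/mol: within the 1.3 kcal/mol of eight in ten; the order of the two holds, with the difluoromethyl member the lower at B3LYP-D3(BJ)/def2-SVP as at B3LYP-D3(BJ)/def2-TZVP.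

How often such an estimate holds was counted on some computed cases of the class; for further cases it may hold less often.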